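Take the structures as drawn, `C[C@@:6]1([CH:2]=O)[CH:1]=[CH:8][CH:4]=[C:5]1C(F)F>>C[C:6]1=[CH:1][CH:8]=[CH:4][C@:5]1(C(F)F)[CH:2]=O`, and ask which groups sit at the reacting atoms. On the left, C6 carries a methyl group and a formyl group, whose carbon is C2, and its ring neighbour C5 carries a difluoromethyl group. The step drawn here, read from left to right, is a [1,5]-sigmatropic shift of an acyl group around a cyclopentadiene ring.

What is the reactant, then? Its ring has five carbons, in the order C6, C1, C8, C4, C5, and C5 is joined back to C6. C6 is the one saturated ring carbon: it has four bonds to carbon and is drawn as a stereocentre. C1 and C8 share a double bond, C4 and C5 share the other, and C1, C8 and C4 each bear a hydrogen. C2 bears a hydrogen and a doubly bonded oxygen, and both stay on it through the step.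

Which bonds change? One bond breaks and one forms: C2-C6 breaks, and C2-C5 forms. The formyl group thus passes from C6 to its neighbour C5. In the ring, C6-C1 rises to a double bond and C4-C8 rises to a double bond, and C5-C4 drops to a single bond and C8-C1 drops to a single bond. The methyl group and the difluoromethyl group each stay on their own ring carbon.

And the product? C5 is now the saturated ring carbon and the drawn stereocentre, with the formyl group and the difluoromethyl group both on it, and C6 bears its methyl group alone.

Geometries from B3LYP-D3(BJ)/def2-SVP; on them electronic energies in the gas phase, barriers from the reactant at its lowest located minimum. This step's barrier is 13.8 kcal/mol at B3LYP-D3(BJ)/def2-SVP and 14.3 kcal/mol at ωB97M-V/def2-TZVP: it moves by +0.5 kcal/mol. Its class, 136 steps computed alike, has a median of +2.2 kcal/mol for that change, with eight of ten from 0.0 kcal/mol to +3.3 kcal/mol: this step lies inside that span. What to allow for on a next step of this class computed alike: 2.2 kcal/mol around the barrier at B3LYP-D3(BJ)/def2-SVP with the class's median added, as in eight of ten or more of these steps. For this step the sum is 16.0 kcal/mol and the barrier at ωB97M-V/def2-TZVP 14.3 kcal/mol: 1.7 kcal/mol apart, within the allowance; taken as it is, the barrier at B3LYP-D3(BJ)/def2-SVP misses that at ωB97M-V/def2-TZVP by 0.5 kcal/mol; this step is itself among the 136 steps counted.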